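`C[C:8]([CH:5]=[CH2:2])=[CH2:7].O=C1C=CC(=O)[CH:1]=[C:4]1Br>>C[C:8]1=[CH:5][CH2:2][C@:4]2(Br)C(=O)C=CC(=O)[C@@H:1]2[CH2:7]1`

`F[C:8]([CH:5]=[CH2:2])=[CH2:7].O=C1C=CC(=O)[CH:1]=[C:4]1Br>>O=C1C=CC(=O)[C@H:1]2[CH2:7][C:8](F)=[CH:5][CH2:2][C@@:4]12Br`

Read from left to right, both reactions drawn here are of one class: each is a Diels-Alder reaction.

What stays the same in the methyl member and the fluoro member is the quinone: a six-membered ring with two ketone carbonyls, one carbon-carbon double bond with hydrogens alone on it, and the double bond C4-C1, where C4 bears the bromine and C1 a hydrogen. The partner in each case is a diene on a four-carbon chain, C2, C5, C8, C7, with double bonds at C2-C5 and C8-C7. Two new bonds form, C2-C4 and C7-C1, and no bond breaks outright. C4-C1 drops to a single bond, as do C2-C5 and C8-C7, and C5-C8 rises to a double bond. The one change is the group on C8: a methyl group in the methyl member, a fluorine atom in the fluoro member. C8 is an inner carbon of the diene and gains no new bond to the quinone; it sits next to C7, which does. Each product has a new six-membered ring of C2, C5, C8, C7, C1 and C4, fused to the quinone ring at C4-C1. Both ketones stay, the bromine stays on C4, and the new ring holds the double bond C5-C8, with the methyl group or the fluorine on C8.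

Either member's barrier starts from the separated molecules; gaps of 1.0 kcal/mol or less are left uncalled; the barriers are given in electronic energy, in the gas phase; each structure is the one optimised at B3LYP-D3(BJ)/def2-SVP, whatever the level of its energy.

For the methyl member the barrier at B3LYP-D3(BJ)/def2-SVP is 6.0 kcal/mol, for the fluoro member it is 8.8 kcal/mol: the methyl member has the lower barrier, by 2.8 kcal/mol.

At ωB97M-V/def2-TZVP one finds a barrier of 12.9 kcal/mol for the methyl member and of 15.4 kcal/mol for the fluoro member, a gap of 2.5 kcal/mol with the methyl member as the lower.

Going from B3LYP-D3(BJ)/def2-SVP to ωB97M-V/def2-TZVP, the barrier of the methyl member moves by +6.9 kcal/mol, that of the fluoro member by +6.6 kcal/mol; the gap, the fluoro member's barrier less the methyl member's, goes from +2.8 kcal/mol to +2.5 kcal/mol: a move of 0.3 kcal/mol.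

With 3,504 pairs of 3,747 reactions of this class counted, the same change of level moves a barrier by 6.8 kcal/mol in the median and a pair's gap by 0.4 kcal/mol, sizes without sign; eight of ten gaps move by 0.8 kcal/mol or less; among the 2,050 pairs with a called gap at B3LYP-D3(BJ)/def2-SVP the order is the same at ωB97M-V/def2-TZVP for 1,708, the other way round for 3 and too close to call for 339; this pair is one of those counted.

If a further pair of this class is in question, the gap at B3LYP-D3(BJ)/def2-SVP carries over to ωB97M-V/def2-TZVP as it is, within 0.8 kcal/mol in eight cases of ten; a barrier by itself moves by 6.8 kcal/mol in the median, at least twice as far as a gap (0.4 kcal/mol); what is counted is what the change of level does to a pair's gap, not the error of either level.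

For this pair the gap's move is 0.3 kcal/mol: within the 0.8 kcal/mol that covers eight cases of ten; the order of the two holds, with the methyl member the lower at B3LYP-D3(BJ)/def2-SVP as at ωB97M-V/def2-TZVP.

How often such an estimate holds was counted on some computed cases of the class; for further cases it may hold less often.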